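Bonds to make and break in `C[S@:4]([CH2:9][CH3:2])=[N:1]S(=O)(=O)C(F)F>>[CH2:2]=[CH2:9].C[S:4][NH:1]S(=O)(=O)C(F)F`: H2-N1 is the one to make, H2-C2 and C9-S4 the two to break. The step drawn here, read from left to right, is a syn elimination of a sulfilimine over five centres, the nitrogen taking the beta hydrogen, giving an alkene and a sulfenamide.

Left side, one molecule: `[CH3:2][CH2:9][S@@:4](C)=[N:1]S(=O)(=O)C(F)F`. S4 carries a methyl group, an ethyl group bonded through C9, and N1, which is drawn doubly bonded to it. N1 bears the difluoromethylsulfonyl group and has no hydrogen. In the ethyl group, C9 is the methylene carbon and C2 is the terminal methyl carbon, with H2 as one of its three hydrogens. S4 is drawn with a defined configuration here.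

Right side, two separate molecules. One is ethene, `[CH2:2]=[CH2:9]`, built on C2 and C9; C2-C9 rises to a double bond. C2 now has two hydrogens, the same count as C9. The other is the sulfenamide `C[S:4][NH:1]S(=O)(=O)C(F)F`, where S4 has its methyl group and a single bond to N1, with no configuration marked. N1 now has the former H2 and the sulfonyl group. H2 passes from C2 to N1, and C9 leaves S4.

Only the level of the energy changes: the geometries are those of B3LYP-D3(BJ)/def2-SVP; all energies are electronic energies in the gas phase; a reaction energy is the difference between the separate, relaxed molecules of the two sides. From B3LYP/def2-SVP to B3LYP-D3(BJ)/def2-SVP this step's reaction energy goes from -1.6 kcal/mol to 4.5 kcal/mol; the shift is +6.1 kcal/mol; so the reaction energy changes sign with the level. Within the class, over 39 counted steps, the median shift is +6.6 kcal/mol and eight of ten fall between +5.8 kcal/mol and +9.8 kcal/mol; this step is among those counted and lies inside that span. For a further step in this class, add 6.6 kcal/mol to its reaction energy at B3LYP/def2-SVP to estimate the one at B3LYP-D3(BJ)/def2-SVP, usually to within 3.2 kcal/mol (how far the span above reaches from its median); such a margin covers the move from one level to the other and says nothing of the error left at the second. Applied to this step, the rule turns -1.6 kcal/mol into 5.0 kcal/mol (plus 6.6 kcal/mol), where B3LYP-D3(BJ)/def2-SVP gives 4.5 kcal/mol; 0.5 kcal/mol apart, inside the margin.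

How often such an estimate holds was counted on some computed cases of the class; for further cases it may hold less often.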